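Start with what is drawn around the reacting atoms: `[CH:3]#[N+:8][O-:4].COC[C:6](C(F)F)=[O:7]>>COC[C@@:6]1(C(F)F)[O:4][N:8]=[CH:3][O:7]1`. As drawn, from left to right, this step is a 1,3-dipolar cycloaddition of a nitrile oxide to a carbonyl group. What does the left side bring? You have `[CH:3]#[N+:8][O-:4]`, the nitrile oxide, in which C3 carries one hydrogen and a triple bond to N8, while N8 bears a formal plus charge and O4 a formal minus charge. And what else is on the left side? You have `COC[C:6](C(F)F)=[O:7]`, a ketone whose carbonyl carbon C6 holds O7 by a double bond and also carries a difluoromethyl group and a methoxymethyl group, the second joined through its methylene carbon. Now look at the product, `COC[C@@:6]1(C(F)F)[O:4][N:8]=[CH:3][O:7]1`. It is one molecule built on a five-membered ring of two carbons, two oxygens and one nitrogen. Which bonds are new? C3-O7 forms, and O4-C6 forms. Which bonds are gone? The carbon-oxygen double bond of the ketone is gone: O7-C6 drops to a single bond. C3-N8, triple on the left, is drawn double on the right, and the formal charges on N8 and O4 are gone. What does C6 hold in the product? It has four different neighbours, O4, O7 and the two side groups, and the drawing gives that centre one definite configuration. Reaction energies are differences between the separate, relaxed molecules of the two sides; both levels are run on one set of geometries, from B3LYP-D3(BJ)/def2-SVP; the energies are electronic, in the gas phase. This step's reaction energy is -40.6 kcal/mol at M06-2X/def2-TZVP and -41.6 kcal/mol at ωB97M-V/def2-TZVP; that is a shift of -1.0 kcal/mol. For this class (73 counted steps), shifts run from -2.7 kcal/mol to -1.2 kcal/mol in eight cases of ten, with a median of -2.1 kcal/mol; this step, one of those counted, lies over that span. For a further step in this class, the reaction energy at ωB97M-V/def2-TZVP is estimated as the one at M06-2X/def2-TZVP less 2.1 kcal/mol; the margin is 0.9 kcal/mol, as far as that span reaches from the median; it is the shift's spread that the margin measures: how near either level comes to the true value is another matter. On this step: -40.6 kcal/mol less 2.1 kcal/mol gives -42.7 kcal/mol; at ωB97M-V/def2-TZVP the calculation gives -41.6 kcal/mol; 1.1 kcal/mol apart, outside the margin.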